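Which groups sit at the reacting atoms of `CC(C)C[C:7]1=[CH:10][CH:1]=[CH:3][CH2:6][S:8](=O)(=O)[CH2:2]1>>CC(C)C[C:7](/[CH:10]=[CH:1]\[CH:3]=[CH2:6])=[CH2:2].O=[S:8]=O`? The sulfur S8 carries two oxygens and stands between two methylene carbons, C2 and C6. C2 is bonded to C7, and C7 bears an isobutyl group, the one substituent on the ring carbons. C6 is bonded to C3, and C3, C1 and C10 each bear one hydrogen.

As drawn, from left to right, this step is a cheletropic loss of sulfur dioxide from a 2,7-dihydrothiepine 1,1-dioxide to a hexa-1,3,5-triene whose middle double bond is cis along the chain.

What does the ring hold? It has seven atoms, one sulfur and six carbons, in the sequence S8, C2, C7, C10, C1, C3, C6. Its double bonds lie at C10-C7 and C3-C1.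

Which bonds to sulfur are lost? C6-S8 breaks and C2-S8 breaks. S8 departs with its two oxygens as sulfur dioxide, and the ring is open.

What is new in the carbon chain? C10-C7 drops to a single bond, and C3-C1 drops to a single bond. C7-C2 rises to a double bond, C1-C10 rises to a double bond, and C6-C3 rises to a double bond. C2 and C6 are now methylene ends of the chain.

One level throughout, B3LYP-D3(BJ)/def2-SVP, geometries and harmonic frequencies included; 298.15 K, an ideal gas at 1 atm; in this class one molecule passes through the saddle point; each barrier is taken from the reactant at its lowest located minimum. A Gibbs free energy of activation adds to the electronic barrier the changes in zero-point energy, thermal enthalpy and, times minus the temperature, entropy. For this step the calculation gives 21.0 kcal/mol in electronic energy and 17.3 kcal/mol in free energy: its correction is -3.7 kcal/mol. A lone molecule gives up neither its translation nor much of its rotation on the way up, so the entropy term stays small: -1.7 kcal/mol. Four in five of 109 counted steps of the class show a correction from -4.7 kcal/mol to -3.1 kcal/mol, median -4.0 kcal/mol; this step's correction lies inside that range. With 4.0 kcal/mol taken off, the electronic barrier met the barrier in free energy within 0.9 kcal/mol in at least four of five counted steps; the same serves for a further step of the class. For this step the median correction gives 17.0 kcal/mol, the computed barrier 17.3 kcal/mol: a gap of 0.3 kcal/mol, inside the margin.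

How often such an estimate holds was counted on some computed cases of the class; for further cases it may hold less often.

On the same geometries the more reliable ωB97M-V/def2-TZVP gives this step an electronic barrier of 38.0 kcal/mol.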